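At the reactant end of the path two separate molecules stand side by side, and every bond is still as drawn. The first is `C[N-:4][N+:5]#[C:3]C(F)(F)F`, a chain of three reacting atoms: the carbon C3, which carries the trifluoromethyl group, is triply bonded to N5, which bears a formal positive charge, and N5 is singly bonded to N4, which bears a methyl group and a formal negative charge. The second is `CCO[C:2]#[CH:7]`, an alkyne in which C2 carries the ethoxy group and C7 carries a hydrogen atom. The product, `CCO[c:2]1[n:4](C)[n:5][c:3](C(F)(F)F)[cH:7]1`, is a five-membered ring that contains all five labelled atoms.

Reading the drawn structures against each other gives the list of changes. C3-C7 forms, and N4-C2 forms, so the ring is closed by one carbon-carbon bond and one nitrogen-carbon bond. The triple bonds of both molecules give up multiplicity, and C3 and C7, C2 and N4 become neighbours in the ring. The reacting atoms at the saddle point make up a ring of five atoms.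

The structures leave several things open. Where on the path does the transition state lie, and how high is it? How long are the two new bonds there? Do the two new bonds change together, or one after the other? These are matters for the calculation, and two conventions are needed to read it: the level is B3LYP-D3(BJ)/def2-SVP in the gas phase and the energies are given in electronic energy, unless something else is named; a barrier is counted from the complex of the two partners; bond orders are Wiberg bond orders in the IAO basis.

The place to look at, coming from the reactant end, is the top of the energy profile, and there the two contacts between the molecules, one at the trifluoromethyl-bearing carbon and one at the methyl-bearing nitrogen. The computed path shows that at 10% of the stretch of the path in which the bonds change the electronic energy at B3LYP-D3(BJ)/def2-SVP in the gas phase is 7.5 kcal/mol above the complex of the two partners, with C3-C7 at 2.17 Å (bond order 0.27), N4-C2 at 3.19 Å (0.07). As for the location of the saddle point itself, the transition state comes at 10% of the stretch of the path in which the bonds change.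

The height of this point is the barrier of the step. The optimised structures yield a barrier in electronic energy above the complex of the two partners at B3LYP-D3(BJ)/def2-SVP in the gas phase that comes to 7.5 kcal/mol. Single-point energies on the same geometries yield a barrier in electronic energy above the complex of the two partners at ωB97M-V/def2-TZVP//B3LYP-D3(BJ)/def2-SVP in the gas phase that comes to 11.2 kcal/mol. What is shown by this pair of values is how the result depends on the functional and basis set for this one case; nothing about rates is derived from either.

Past the saddle point the thing to watch is again the pair of contacts, and in particular the distance that still separates the nitrogen from the ethoxy-bearing carbon. Around the middle of the stretch, at 51% of the stretch of the path in which the bonds change the electronic energy at B3LYP-D3(BJ)/def2-SVP in the gas phase is 20.0 kcal/mol below the complex of the two partners, with C3-C7 at 1.46 Å (bond order 1.08), N4-C2 at 2.61 Å (0.30).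

There remains the question of sequence, which the calculation settles by following the bond orders over the whole stretch: along the path C3-C7 changes before N4-C2.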